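On the board we have a silyl ketene acetal in which sulfur stands in for one oxygen: one carbon carries a trimethylsilyloxy group, a terminal methylene and an allyl thioether. In the product the same carbon is part of a thiocarbonyl group, with a butenyl chain attached.

`C[Si](C)(C)O[C:7]([S:4][CH2:6][CH:5]=[CH2:1])=[CH2:2]>>C[Si](C)(C)O[C:7](=[S:4])[CH2:2][CH2:1][CH:5]=[CH2:6]`

As drawn, C2-C1 forms and S4-C6 breaks, and the reacting atoms make a ring of six atoms at the transition state, a boat.

Bond by bond, the Wiberg order (IAO basis, at B3LYP-D3(BJ)/def2-SVP) at the reactant end of the path, then at the transition state, then at the product end: C2-C1 0.00, 0.32, 0.97; S4-C6 0.95, 0.45, 0.00; C7-S4 0.98, 1.29, 1.68; C6-C5 1.05, 1.42, 1.97; C2-C7 1.84, 1.49, 1.00; C5-C1 1.95, 1.52, 1.04.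

S4-C6 is the bond from sulfur to the allylic methylene, and C2-C1 joins the methylene end of the ketene acetal to the terminal carbon of the allyl group. For these two bonds, the calculation finds that at the transition state S4-C6, which breaks, has gone through 52% of its change in bond order, the most among the bonds that form or break, and C2-C1, which forms, through 32%, the least.

Over the bonds that form or break (C2-C1 and S4-C6), and not over those that only change their order, the synchronicity at the transition state comes to 0.76; at 1 all of them would have gone through the same share of their change in bond order.

In the mode that belongs to the single imaginary frequency of 365i cm-1 at the transition state, C2-C1 has the largest share of the stretching of the two forming and breaking bonds: 68%.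

The IAO charges on the labelled atoms, at B3LYP-D3(BJ)/def2-SVP, in e, again at the reactant end of the path, the transition state and the product end: C2 -0.36, -0.30, -0.25; C7 0.11, 0.12, 0.17; S4 0.06, -0.11, -0.21; C6 -0.30, -0.25, -0.30; C5 -0.12, -0.15, -0.12; C1 -0.28, -0.23, -0.23.

S4 is the sulfur that sits between the allyl group and the carbon bearing the silyloxy group; in the product drawing it is the end of the thiocarbonyl group. In the computed charges, on the way to the transition state S4 has become more negative by 0.17 e: the largest such shift among the labelled atoms.

Added up over the changing bonds that end at one atom, the Wiberg orders at the reactant end of the path, at the transition state and at the product end come to: S4 (S4-C6 and C7-S4): 1.93, 1.74, 1.68, at the transition state neither lowest nor highest by as much as 0.10.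

For the passage of the allyl group from sulfur to carbon through the boat, we arrive at a barrier of 26.5 kcal/mol in electronic energy above the reactant at its lowest located minimum at ωB97M-V/def2-TZVP//B3LYP-D3(BJ)/def2-SVP in the gas phase.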